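`C[N:9]([CH:3]=[O:8])[SiH:2](C)C>>C/[N:9]=[CH:3]/[O:8][SiH:2](C)C`

`C[N:9]([C:3](c1cccnc1)=[O:8])[SiH:2](C)C>>C/[N:9]=[C:3](\c1cccnc1)[O:8][SiH:2](C)C`

One class holds both reactions shown: taken from left to right as drawn, either one is a 1,3-shift of a silyl group from nitrogen to oxygen.

One group separates the two drawings: C3 carries a hydrogen atom in the hydrogen member and a 3-pyridyl ring in the 3-pyridyl member. The rest of the drawing is common to both, and I can read the two reactions as one. On the left-hand side of each stands a single molecule, an amide with a silyl group on its nitrogen. N9 is bonded to a methyl group, to C3 and to Si2, and O8 is the carbonyl oxygen on C3. Si2 is a silicon atom with one hydrogen and two methyl groups. On the right-hand side stands a single molecule again, made of the same atoms. It has the Si2-O8 bond, which the left-hand side lacks, and the Si2-N9 bond is gone. C3-O8 drops to a single bond, and N9-C3 rises to a double bond. The changed group therefore sits directly on an atom whose bonds change. On the left-hand side, its carbon C3 stands between N9 and the carbonyl oxygen. On the right-hand side, C3 stands between the doubly bonded N9 and the silylated O8.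

In the solvent model no structure is relaxed again: reactants and products stand as optimised in the gas phase; the reaction energies compared are electronic ones, from the single level B3LYP-D3(BJ)/def2-SVP; one definition serves both members: right-hand side less left-hand side, taken between the reactant and the product, each at its lowest located minimum; lower means further towards the negative; at 1.0 kcal/mol or less apart, two reaction energies are too close to call.

Taken in the gas phase, the reaction energy is 4.7 kcal/mol in the hydrogen member's case and 3.3 kcal/mol in the 3-pyridyl member's: the 3-pyridyl member is lower in reaction energy by 1.4 kcal/mol.

In a conductor-like polarizable continuum model of toluene the hydrogen member shows a reaction energy of 5.8 kcal/mol, the 3-pyridyl member one of 4.7 kcal/mol: a difference of 1.1 kcal/mol, and the 3-pyridyl member lies lower.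

On paper, the 3-pyridyl member's reaction forwards and the hydrogen member's backwards add up to an exchange, whose energy is the 3-pyridyl member's reaction energy less the hydrogen member's.

Between the gas phase and the conductor-like model of toluene the shifts in reaction energy are +1.1 kcal/mol for the hydrogen member, +1.4 kcal/mol for the 3-pyridyl member; the difference reads -1.4 kcal/mol in the gas phase and -1.1 kcal/mol in the conductor-like model of toluene and so changes by 0.3 kcal/mol.

The count for this class covers 216 pairs built from 160 reactions: this change of medium shifts a reaction energy by 1.1 kcal/mol and the difference within a pair by 0.2 kcal/mol, median sizes; in eight pairs out of ten the difference changes by at most 0.3 kcal/mol; a lower member is named in the gas phase in 95 pairs; in the conductor-like model of toluene that member stays lower in 88, gives way in none, and the call is too close in 7; this pair was itself counted.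

Looking ahead to the next pair of this class, estimate the difference in the conductor-like model of toluene by the one in the gas phase; eight times out of ten the two lie within 0.3 kcal/mol; the ranking is kept in 88 of 95 ranked pairs; single reaction energies are shifted at least twice as much, 1.1 kcal/mol against 0.2 kcal/mol in the median; what is measured is the change of medium, not the error of the continuum model.

Held against that rule, this pair's difference changes by 0.3 kcal/mol, within the rule's 0.3 kcal/mol; the 3-pyridyl member stays the lower member, in the gas phase and in the conductor-like model of toluene.

How often such an estimate holds was counted on some computed cases of the class; for further cases it may hold less often.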